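I start with the drawing: `CC[C@@H](C)[c:1]1[n:9][s:4][c:5](=O)[o:7]1>>CC[C@@H](C)[C:1]#[N+:9][S-:4].O=[C:5]=[O:7]`. The left side is one five-membered ring. I walk round it by label: C1, N9, S4, C5, O7, and back to C1. C1 carries the sec-butyl group, and that is its only substituent. The branching carbon of that chain, the stereocentre, is bonded straight to C1. None of the changing bonds touches that carbon. C5 carries the carbonyl oxygen outside the ring. So C5 has three neighbours: S4, O7 and that oxygen. N9 sits between C1 and S4. O7 sits between C1 and C5. The two ring carbons are therefore linked on one side through O7 alone and on the other through N9 and S4.

Now the right side. It has two separate molecules. One keeps the sec-butyl group on C1, and a chain runs from C1 through N9 to S4. C1 is triply bonded to N9 there. N9 bears a positive formal charge and S4 a negative one. The other molecule is carbon dioxide, made of C5, O7 and the carbonyl oxygen.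

I compare the two sides bond by bond. C1-O7 breaks. S4-C5 breaks. Those are the two links that tie C5 and its oxygens to the rest of the ring. C5-O7 rises to a double bond. C1-N9 is drawn as a triple bond on the right.

As drawn, from left to right, this step is a loss of carbon dioxide from a 1,3,4-oxathiazol-2-one to a nitrile sulfide.

Three things are open for me. How high is the climb? Where on the path does the transition state lie? Do C1-O7 and S4-C5 change together, or one after the other?

I fix the terms now. The level is B3LYP-D3(BJ)/def2-SVP in the gas phase and the energies are given in electronic energy, unless something else is named; a barrier is counted from the minimum at the reactant end of the path. Bond orders are Wiberg bond orders in the IAO basis.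

I take the profile as a whole. The path has a single stage.

Now I go to the top of the climb. The transition state comes at 47% of the stretch of the path in which the bonds change. Judged by how far the bond changes have come, the transition state is late. The two breaking ring bonds are what I look at there. At 47% of the stretch of the path in which the bonds change the electronic energy at B3LYP-D3(BJ)/def2-SVP in the gas phase is 32.0 kcal/mol above the minimum at the reactant end of the path, with C1-O7 at 2.04 Å (bond order 0.27), S4-C5 at 2.18 Å (0.54).

I settle the height next. The calculation puts the climb at a 32.0 kcal/mol barrier in electronic energy above the minimum at the reactant end of the path at B3LYP-D3(BJ)/def2-SVP in the gas phase. Beside it stands a 38.2 kcal/mol barrier in electronic energy above the minimum at the reactant end of the path at ωB97M-V/def2-TZVP//B3LYP-D3(BJ)/def2-SVP in the gas phase.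

Now the question of sequence. Along the path S4-C5 lags behind C1-O7. C1-O7 reaches half of its change at 31% of the stretch of the path in which the bonds change, and S4-C5 reaches half of its change at 48% of that stretch.

Past the top I stay with the same two bonds and read them again. At 98% of the stretch of the path in which the bonds change the electronic energy at B3LYP-D3(BJ)/def2-SVP in the gas phase is 17.2 kcal/mol above the minimum at the reactant end of the path, with C1-O7 at 2.53 Å (bond order 0.02), S4-C5 at 2.69 Å (0.11). At 98% of that stretch the path is not yet at its end: the energy there lies 8.3 kcal/mol above the minimum at the product end of the path. The calculation finds a reaction energy in electronic energy between the minima at the two ends of the path at B3LYP-D3(BJ)/def2-SVP in the gas phase that comes to 8.9 kcal/mol.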